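`CC[C:11](=[CH:5]/[CH:3]=[CH2:8])/[CH:7]=[CH:1]\[CH3:6]`

H6-C8 has to form and H6-C6 has to break. Those are the only two bonds made or lost. H6 leaves C6, a methyl carbon, and lands on C8, a methylene end. I write the reactant as `CC[C:11](=[CH:5]/[CH:3]=[CH2:8])/[CH:7]=[CH:1]\[CH3:6]` and the product as `CC[C:11](/[CH:5]=[CH:3]\[CH3:8])=[CH:7]/[CH:1]=[CH2:6]`. The carbons run C6, C1, C7, C11, C5, C3, C8, a chain of seven. In the reactant the double bonds stand at C1-C7, C11-C5 and C3-C8. Each of these drops to a single bond. C6-C1, C7-C11 and C5-C3 each rise to a double bond. The ethyl group stays on C11.

The saddle point of this shift and the minima on both sides were optimised at B3LYP-D3(BJ)/def2-SVP, in the gas phase. Every other level I use is a single point on those geometries. How high is the barrier at the geometry's own level? What does each other level give for this saddle point? What do the two sides come to at each level? And how far does each barrier stand from the one at the geometry's own level?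

I settle the convention now: barriers are counted from the reactant at its lowest located minimum; unless something else is named they are given in electronic energy, in the gas phase, at B3LYP-D3(BJ)/def2-SVP. My starting figure is a 20.9 kcal/mol barrier in electronic energy above the reactant at its lowest located minimum at B3LYP-D3(BJ)/def2-SVP in the gas phase. Now I take the other basis sets in turn. The next single point brings a 22.2 kcal/mol barrier in electronic energy above the reactant at its lowest located minimum at B3LYP-D3(BJ)/6-31G(d)//B3LYP-D3(BJ)/def2-SVP in the gas phase. After it I write down a 23.1 kcal/mol barrier in electronic energy above the reactant at its lowest located minimum at B3LYP-D3(BJ)/def2-TZVP//B3LYP-D3(BJ)/def2-SVP in the gas phase. Then I turn to the remaining levels. This saddle point has a 23.5 kcal/mol barrier in electronic energy above the reactant at its lowest located minimum at B3LYP/6-31G(d)//B3LYP-D3(BJ)/def2-SVP in the gas phase. The next entry is a 21.2 kcal/mol barrier in electronic energy above the reactant at its lowest located minimum at PBE0-D3(BJ)/def2-TZVP//B3LYP-D3(BJ)/def2-SVP in the gas phase. I close the barriers with a 24.0 kcal/mol barrier in electronic energy above the reactant at its lowest located minimum at ωB97X-D/def2-SVP//B3LYP-D3(BJ)/def2-SVP in the gas phase.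

Now the reaction energies. Both sides are the same molecule as drawn, with three double bonds each. I start with a reaction energy of 0.0 kcal/mol in electronic energy between the separate, relaxed molecules of the two sides at B3LYP-D3(BJ)/def2-SVP in the gas phase. Next comes a reaction energy of 0.0 kcal/mol in electronic energy between the separate, relaxed molecules of the two sides at B3LYP-D3(BJ)/6-31G(d)//B3LYP-D3(BJ)/def2-SVP in the gas phase. Then I note a reaction energy of 0.0 kcal/mol in electronic energy between the separate, relaxed molecules of the two sides at B3LYP-D3(BJ)/def2-TZVP//B3LYP-D3(BJ)/def2-SVP in the gas phase. The shift also has a reaction energy of 0.0 kcal/mol in electronic energy between the separate, relaxed molecules of the two sides at B3LYP/6-31G(d)//B3LYP-D3(BJ)/def2-SVP in the gas phase. I add a reaction energy of 0.0 kcal/mol in electronic energy between the separate, relaxed molecules of the two sides at PBE0-D3(BJ)/def2-TZVP//B3LYP-D3(BJ)/def2-SVP in the gas phase. The last entry is a reaction energy of 0.0 kcal/mol in electronic energy between the separate, relaxed molecules of the two sides at ωB97X-D/def2-SVP//B3LYP-D3(BJ)/def2-SVP in the gas phase.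

Now I go back to the barriers and measure each level against the geometry's own. I keep the same order. Going from B3LYP-D3(BJ)/def2-SVP to B3LYP-D3(BJ)/6-31G(d)//B3LYP-D3(BJ)/def2-SVP, in electronic energy in the gas phase, raises the barrier, counted from the reactant at its lowest located minimum, by 1.3 kcal/mol. Going from B3LYP-D3(BJ)/def2-SVP to B3LYP-D3(BJ)/def2-TZVP//B3LYP-D3(BJ)/def2-SVP, in electronic energy in the gas phase, raises the barrier, counted from the reactant at its lowest located minimum, by 2.3 kcal/mol. On to the remaining levels. Going from B3LYP-D3(BJ)/def2-SVP to B3LYP/6-31G(d)//B3LYP-D3(BJ)/def2-SVP, in electronic energy in the gas phase, raises the barrier, counted from the reactant at its lowest located minimum, by 2.6 kcal/mol. Going from B3LYP-D3(BJ)/def2-SVP to PBE0-D3(BJ)/def2-TZVP//B3LYP-D3(BJ)/def2-SVP, in electronic energy in the gas phase, moves the barrier, counted from the reactant at its lowest located minimum, by 0.3 kcal/mol, which counts as about the same. Going from B3LYP-D3(BJ)/def2-SVP to ωB97X-D/def2-SVP//B3LYP-D3(BJ)/def2-SVP, in electronic energy in the gas phase, raises the barrier, counted from the reactant at its lowest located minimum, by 3.2 kcal/mol.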